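The first reactant, `[CH2:5]=[N+:7](C)[N-:8]C(C)=O`, carries a formal positive charge on N7 and a formal negative charge on N8. N7 bears a methyl group and is doubly bonded to the methylene carbon C5, which has no further substituent. N8 is bonded to N7 and to the carbonyl carbon of an acetyl group. The second reactant, `[CH2:1]=[C:6](C)OC`, is an alkene with an unsubstituted methylene end, C1, and a disubstituted end, C6, which holds a methyl group and a methoxy group. The product, `CO[C@]1(C)CN(C)N(C(C)=O)C1`, is a saturated ring of five atoms that contains two adjacent nitrogen atoms and no formal charges; the carbon with the methoxy and methyl groups has become a stereocentre. With labels on the reacting atoms the whole change is written `CC(=O)[N-:8][N+:7](C)=[CH2:5].CO[C:6](C)=[CH2:1]>>CO[C@:6]1(C)[CH2:5][N:7](C)[N:8](C(C)=O)[CH2:1]1`.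

Comparison of the two sides gives the bonds involved. C5-C6 forms, which joins the methylene carbon of the first reactant to the substituted alkene carbon. N8-C1 forms, which joins the acylated nitrogen to the methylene end of the alkene. C5-N7 drops to a single bond, and C6-C1 drops to a single bond. The transition state located for this orientation of the two partners has the endo shape. Endo and exo go by the alkene's methyl group here, and not by its ether group.

Several questions are open at this stage. Is there one episode of bond change along the path, or are there several? Where in that episode does the transition state lie? How high is the barrier? How long are the two new contacts at given places on the path, and what does the energy do there?

Two conventions are needed for the answers. For the bonds, by bond order is meant the Wiberg bond order in the IAO basis. For the energies, unless something else is named, an energy here is an electronic energy at B3LYP-D3(BJ)/def2-SVP in the gas phase, and a barrier is counted from the complex of the two partners.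

The path is followed from the reactant end. The things to look at near the start are the two contacts between the partners, carbon to carbon and nitrogen to carbon: at 2% of the stretch of the path in which the bonds change the electronic energy at B3LYP-D3(BJ)/def2-SVP in the gas phase is 8.6 kcal/mol above the complex of the two partners, with C5-C6 at 2.73 Å (bond order 0.05), N8-C1 at 2.60 Å (0.05).

The next matter is the course of the bond changes as a whole. In the calculation, along the path the bonds change in one stage. Each new bond has its own midpoint on that stretch: C5-C6 is half changed at 51% of the stretch of the path in which the bonds change, and N8-C1 is half changed at 57% of that stretch.

The position of the saddle point can now be set on the same scale. According to the computed path, the transition state lies at 45% of that stretch. As a description of its character, judged by how far the bond changes have come, the transition state is early.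

The height of the saddle point comes next. The optimised structures yield an 18.4 kcal/mol barrier in electronic energy above the complex of the two partners at B3LYP-D3(BJ)/def2-SVP in the gas phase. Single-point energies on the same geometries give a 22.4 kcal/mol barrier in electronic energy above the complex of the two partners at ωB97M-V/def2-TZVP//B3LYP-D3(BJ)/def2-SVP in the gas phase.

Beyond the saddle point the ring closes, and the same two distances, their bond orders and the energy are again the quantities to inspect: at 74% of the stretch of the path in which the bonds change the electronic energy at B3LYP-D3(BJ)/def2-SVP in the gas phase is 3.6 kcal/mol above the complex of the two partners, with C5-C6 at 1.76 Å (bond order 0.80), N8-C1 at 1.93 Å (0.70).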